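`C=C[C:2]#[N+:6][O-:1].O=[N+]([O-])/[CH:8]=[CH:4]/C1CC1`

Let us put the bonds on the board. Two bonds have to be made: C2-C8 forms and O1-C4 forms. No bond is broken outright. On the way C2-N6 drops to a double bond and C8-C4 drops to a single bond.

Now the molecules that carry these atoms. One partner is `C=C[C:2]#[N+:6][O-:1]`: a vinyl group sits on C2, C2 is triply bonded to N6, N6 bears the formal positive charge and O1 the formal negative one. The other partner is `O=[N+]([O-])/[CH:8]=[CH:4]/C1CC1`: the nitro group sits on C8 and the cyclopropyl group on C4. What we are heading for is `C=C[C:2]1=[N:6][O:1][C@H:4](C2CC2)[C@H:8]1[N+](=O)[O-]`. In it we count a ring of five members, in which C2, N6, O1, C4 and C8 follow one another, with the vinyl, cyclopropyl and nitro groups still on the atoms that carried them at the start.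

We write our questions beside the drawing. Where on the path does the transition state lie? How high is it? How long are the two new bonds there, and how do they compare in their progress? Is there a stop on the way?

Two conventions before we walk. For everything that concerns bonding, by bond order is meant the Wiberg bond order in the IAO basis. For the energies, the level is B3LYP-D3(BJ)/def2-SVP in the gas phase and the energies are given in electronic energy, unless something else is named; a barrier is counted from the complex of the two partners.

We walk from the reactant end and look at the top of the profile, where the reacting atoms form a ring of five atoms. What interests us in the molecule there is the pair of gaps that must close, one between two carbon atoms, the other between oxygen and carbon. In the calculation, at 37% of the stretch of the path in which the bonds change the electronic energy at B3LYP-D3(BJ)/def2-SVP in the gas phase is 18.1 kcal/mol above the complex of the two partners, with C2-C8 at 2.19 Å (bond order 0.30), O1-C4 at 2.23 Å (0.25). That is the saddle point itself: the transition state lies at 37% of the stretch of the path in which the bonds change. On the question of position, judged by how far the bond changes have come, the transition state is early. On the two new bonds, C2-C8 and O1-C4 are about equally far along at the transition state.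

How high, then? The climb comes out as a barrier of 18.1 kcal/mol in electronic energy above the complex of the two partners at B3LYP-D3(BJ)/def2-SVP in the gas phase. A single-point energy on the same geometries yields a barrier of 19.6 kcal/mol in electronic energy above the complex of the two partners at ωB97M-V/def2-TZVP//B3LYP-D3(BJ)/def2-SVP in the gas phase.

Is there a stop beyond the top? As for the form of the profile, the path has a single stage.

What remains is the product end. We keep our eyes on the same two distances and on the energy. The computed path shows that at 97% of the stretch of the path in which the bonds change the electronic energy at B3LYP-D3(BJ)/def2-SVP in the gas phase is 19.1 kcal/mol below the complex of the two partners, with C2-C8 at 1.56 Å (bond order 0.94), O1-C4 at 1.63 Å (0.80).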